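A: The forecaster could see the reactant `C[O+]=[C-:5][O:8][CH2:6]CO`, the product `CO[C:5](=[O:8])[CH2:6]CO`, the list of bonds that change, and the level and medium that were asked for. It could see no energy, no length and no bond order.

B: What do the drawings alone say?

A: In the reactant C5 is drawn with a negative formal charge, between a positively charged methoxy oxygen and O8. C6 is a methylene group bonded to O8 and carries the hydroxymethyl end of the chain. In the product C6 is bonded to C5, and O8 is the carbonyl oxygen of a methyl ester. O8-C6 breaks and C5-C6 forms. C5, C6 and O8 make a ring of three atoms at the transition state.

B: How did the forecaster reason toward a barrier?

A: The forecaster pictured C5 as a carbene carbon stabilised by donation from both oxygens. It reasoned that this donation should make C5 a poor taker of the migrating group. It thought that a strong carbon-oxygen bond would have to be partly broken before the new carbon-carbon bond paid anything back. The forecaster concluded that the shift should be slow. It expected some easing from the hydroxyethyl chain, which it thought could support positive character on the migrating carbon.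

B: And the look of the transition state?

A: The forecaster expected the product to lie a long way below the reactant, because a carbonyl group would replace a divalent carbon. It inferred that the transition state should therefore be early. C6 was expected to stay fairly close to O8, and the new contact to C5 was expected to be long.

B: Then the geometry from the calculation.

A: The reactant has an O8-C6 distance of 1.43 Å in the reactant as the data set optimised it, and the product has a C5-C6 distance of 1.50 Å in the product as the data set optimised it. The saddle point shows lengths of 1.81 Å for O8-C6 and 1.89 Å for C5-C6 at the transition state. The calculation also gives a single imaginary frequency of 847i cm-1.

B: How far has each bond changed there? Define the terms.

A: In what comes next, by bond order is meant the Wiberg bond order in the IAO basis, by charge the IAO charge, at B3LYP-D3(BJ)/def2-SVP on the data set's geometries. The calculation gives an O8-C6 bond order of 0.39 at the transition state and a C5-C6 bond order of 0.52. The bond between C5 and O8 comes with a C5-O8 bond order of 1.47. On the shares: O8-C6 has made 61% of its change in bond order, and C5-C6 has made 53% of its change in bond order. On average the two forming and breaking bonds stand at 57% of their change in bond order.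

B: Does C6 show the positive character that was talked about?

A: The calculation gives C6 with a charge of -0.03 e in the reactant as the data set optimised it and C6 with a charge of -0.10 e at the transition state. By these charges, the forecaster's guess of positive character does not hold for C6. For the carbon that receives it, the calculation gives C5 with a charge of 0.07 e in the reactant as the data set optimised it and C5 with a charge of 0.21 e at the transition state.

B: Now the energies. Under which convention?

A: For all of them, the level is ωB97X-D3/def2-TZVP in the gas phase and the energies are given in electronic energy, unless something else is named; a barrier is counted from the reactant as the data set optimised it. The energies at ωB97X-D3/def2-TZVP are those of the data set of Grambow, Pattanaik and Green; the set checked that the motion of the imaginary mode fits the bonds that change and reports no path followed down from the saddle point; bond orders, charges and any energy named at B3LYP-D3(BJ)/def2-SVP are ours, on the data set's geometries. The data set lists this step in the opposite direction: the side told here as the reactant is the one that it lists as the product, and the barrier told here is counted from the data set's own energies of the saddle point and of that side.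

B: How high is the climb?

A: The calculation gives a 50.2 kcal/mol barrier in electronic energy at ωB97X-D3/def2-TZVP in the gas phase (above the reactant as the data set optimised it). For the two sides it gives a reaction energy of -59.8 kcal/mol in electronic energy at ωB97X-D3/def2-TZVP in the gas phase (between the two sides as the data set optimised them). For the way back it gives a reverse barrier in electronic energy at ωB97X-D3/def2-TZVP in the gas phase (above the product as the data set optimised it) that comes to 110.0 kcal/mol.

B: Then the verdicts, item by item. The barrier?

A: On the barrier: the blind forecast of 33.0 kcal/mol for the barrier in electronic energy at ωB97X-D3/def2-TZVP in the gas phase (above the reactant as the data set optimised it) came out 17.2 kcal/mol too low.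

B: The position of the saddle point?

A: On the position: the blind forecast that the transition state would be early does not hold: the saddle point is central.

B: The breaking bond?

A: On O8-C6: the blind forecast of 1.90 Å for O8-C6 at the transition state came out 0.09 Å too long, which counts as a hit.

B: And the forming one?

A: On C5-C6: the forecast of 2.05 Å for C5-C6 came out 0.16 Å too long.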